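`C=[C:2]1[O:3][C:4](=O)N[N:8]1C`

As drawn, a methyl group sits on N8 and a methylene end on C2 in this reaction: `C=[C:2]1[O:3][C:4](=O)N[N:8]1C>>C[N:8]1N[C:4]1=O.C=[C:2]=[O:3]`. The bonds that change in this step: a carbon-nitrogen bond forms, a carbon-nitrogen bond breaks, a carbon-oxygen bond breaks and a carbon-oxygen single bond becomes a double bond; the members of its class, steps that start from one molecule, drawn from two public data sets and recomputed here, share this pattern. Of a structure only the changing bonds, and which of them have an atom in common, decide on membership; 10 non-hydrogen atoms is the largest member's size. The starting material `C=[C:2]1[O:3][C:4](=O)N[N:8]1C` is a single five-membered ring made of C2, O3, C4, a nitrogen bearing hydrogen, and N8. C4 is a carbonyl carbon between O3 and that nitrogen, the arrangement of a cyclic carbamate. C2 carries the methylene end through a carbon-carbon double bond outside the ring, and it is also bonded to both O3 and N8. N8 is joined directly to the nitrogen bearing hydrogen, which gives the ring its nitrogen-nitrogen bond. C4 and N8 are not bonded as drawn; the nitrogen bearing hydrogen stands between them. In this step N8-C4 forms, C4-O3 breaks and N8-C2 breaks, and C2-O3 rises to a double bond. At the saddle point N8, C4, O3 and C2 form a ring of four atoms. The products are `C[N:8]1N[C:4]1=O`, whose new three-membered ring holds the two nitrogens and C4, and ketene, `C=[C:2]=[O:3]`, in which C2 now has double bonds to its methylene carbon and to O3. Both barriers are electronic energies in the gas phase, counted from the minimum at the reactant end of the path, on geometries from B3LYP-D3(BJ)/def2-SVP. At M06-2X/def2-TZVP this step's barrier is 68.3 kcal/mol, at ωB97M-V/def2-TZVP 67.3 kcal/mol: a move by -1.0 kcal/mol. That move has a median of -2.5 kcal/mol in its class (128 steps computed alike) and runs from -3.8 kcal/mol to -1.5 kcal/mol in eight of ten: this step lies over the upper end of that span. In eight of ten or more of these steps the class's median, added to the barrier at M06-2X/def2-TZVP, gave the barrier at ωB97M-V/def2-TZVP to within 1.3 kcal/mol: on a next step of the class computed alike allow for that much. With nothing added this step's barriers at M06-2X/def2-TZVP and at ωB97M-V/def2-TZVP lie 1.0 kcal/mol apart; the class's median added gives a sum of 65.8 kcal/mol, 1.5 kcal/mol away: outside the allowance; on this step the median added makes the miss larger, not smaller. This step is itself among the 128 steps counted.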